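The question is which bonds change between the labelled atoms of this step, and what its barrier says for a next step of its class.

Acetic acid `C[C:1](O)=[O:4]` bears on C1 a methyl group and a hydroxyl group, and C1 is double-bonded to O4; the second molecule `[H]/N=[CH:5]/[O:9]C` bears on C5 one hydrogen, a doubly bonded nitrogen with its own hydrogen, and O9, which carries a methyl group; the two give `[H]/N=[CH:5]/[O:4][C:1](C)(O)[O:9]C`. In this step two carbon-oxygen bonds form, a carbon-oxygen bond breaks and a carbon-oxygen double bond becomes a single bond; the steps of its class, steps that start from two molecules, taken from a public data set and computed anew, all share this pattern of bonds between the same elements. Of a structure only the changing bonds, and which of them have an atom in common, decide on membership; 10 non-hydrogen atoms is the largest member's size.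

The answer starts at the two carbons that exchange partners. The C5-O9 bond breaks and the O9-C1 bond forms, which carries O9 with its methyl group from C5 to C1. The C5-O4 bond forms and C1-O4 drops to a single bond. At the saddle point the reacting atoms form a ring of four atoms, running C1, O4, C5, O9. Two molecules enter and one molecule comes out, and every atom of both stands in it. In the product, C1 bears four single bonds, to the methyl carbon, the hydroxyl oxygen, O4 and O9, while O4 bridges C1 and C5, and C5 bears O4 in place of O9.

Gas phase, electronic energies, barriers from the separated molecules; the geometries come from B3LYP-D3(BJ)/def2-SVP. This step's barrier reads 60.2 kcal/mol at M06-2X/def2-TZVP and 58.9 kcal/mol at ωB97M-V/def2-TZVP, a move by -1.3 kcal/mol. For that change the class's median is -2.1 kcal/mol over 102 steps computed alike; eight of ten lie between -3.4 kcal/mol and -1.1 kcal/mol; this step lies inside that span. What carries over to a next step computed alike is the barrier at M06-2X/def2-TZVP plus the class's median, with an allowance of 1.3 kcal/mol, as an estimate of the barrier at ωB97M-V/def2-TZVP: of the steps counted, eight of ten or more bear that out. Left as it stands, this step's 60.2 kcal/mol at M06-2X/def2-TZVP lies 1.3 kcal/mol from its barrier at ωB97M-V/def2-TZVP; the class's median added gives a sum of 58.1 kcal/mol, 0.8 kcal/mol away: within the allowance. The 102 steps counted include this step.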